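The forecaster could see two drawn structures, the list of bonds that change, and the level and medium in which the answer would be counted. It could see no energy, no optimised length and no charge. The reaction as drawn is `[F-:6].C=C[CH2:4][Br:7]>>C=C[CH2:4][F:6].[Br-:7]`: an anion meets a three-carbon chain that carries a double bond at one end and a bromine on the methylene carbon at the other. To fix the names, partner A is `[F-:6]`, which bears F6, and partner B is `C=C[CH2:4][Br:7]`, which bears C4 and Br7. F6-C4 forms and C4-Br7 breaks, and nothing else in the drawing changes.

How high would the climb be? The forecaster reasoned that the anion should approach C4 from the side opposite the bromine. It thought that the neighbouring vinyl group would stabilise the attacked carbon at the saddle point. The forecaster judged bromide to be a good leaving group, and it expected an open approach to a primary carbon. Counting from the complex in a polar continuum, it expected a barrier that would be small but real.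

Where on the path would the saddle point lie? The forecaster argued that trading the bond to bromine for a bond to fluorine should release much energy, and that this would pull the saddle point toward the reactant side. It called the transition state early.

How long would the two bonds be there? The forecaster expected the new bond to be still well stretched against its final value. The breaking bond should, in the forecaster's view, be lengthened from its resting value but still recognisable.

Now to the optimised structures, beginning with the new bond. The product end of the path has F6-C4 at 1.42 Å at the product end of the path, and the saddle point shows F6-C4 at 2.20 Å at the transition state. The forecast of 2.10 Å for F6-C4 came out 0.10 Å too short, which counts as a hit.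

The bond to bromine is next. The calculation starts from C4-Br7 at 2.02 Å at the reactant end of the path and arrives at C4-Br7 at 2.46 Å at the transition state. On this length, the forecast of 2.40 Å for C4-Br7 came out 0.06 Å too short, which counts as a hit.

What do the bond orders say about the place of the saddle point? A convention is needed here: by bond order is meant the Wiberg bond order in the IAO basis, by charge the IAO charge, at B3LYP-D3(BJ)/ma-def2-SVP (with p functions on hydrogen). At the saddle point, F6-C4 has covered 21% of the way to its product bond order at the transition state, and C4-Br7 has covered 46% of the way to its product bond order. Over both bonds, the two forming and breaking bonds have made 33% of their change in bond order on average. As to the position on the path, the blind forecast that the transition state would be early holds: this is an early transition state.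

What has happened to the charge by then? F6 goes from a charge of -0.95 e on F6 at the reactant end of the path to a charge of -0.83 e on F6 at the transition state. Br7 goes from a charge of -0.18 e on Br7 at the reactant end of the path to a charge of -0.58 e on Br7 at the transition state. Counted by fragments, partner A has given up 0.17 e of charge at the transition state.

The energies come last, and they need their convention: barriers are counted from the complex of the two partners; the geometries were optimised in that medium too; unless something else is named they are given in electronic energy, in a conductor-like polarizable continuum model of acetonitrile, at ωB97M-V/def2-TZVP//B3LYP-D3(BJ)/ma-def2-SVP (with p functions on hydrogen). Across the path the computed change is a -26.3 kcal/mol reaction energy in electronic energy between the minima at the two ends of the path at ωB97M-V/def2-TZVP//B3LYP-D3(BJ)/ma-def2-SVP (with p functions on hydrogen) in a conductor-like polarizable continuum model of acetonitrile. How does the height of the saddle point depend on the functional? One of the other functionals yields a barrier of 7.9 kcal/mol in electronic energy above the complex of the two partners at B3LYP-D3(BJ)/def2-TZVP//B3LYP-D3(BJ)/ma-def2-SVP (with p functions on hydrogen) in a conductor-like polarizable continuum model of acetonitrile. A further one yields a barrier of 12.4 kcal/mol in electronic energy above the complex of the two partners at M06-2X/def2-TZVP//B3LYP-D3(BJ)/ma-def2-SVP (with p functions on hydrogen) in a conductor-like polarizable continuum model of acetonitrile. The reference method arrives at a barrier of 11.6 kcal/mol in electronic energy above the complex of the two partners at ωB97M-V/def2-TZVP//B3LYP-D3(BJ)/ma-def2-SVP (with p functions on hydrogen) in a conductor-like polarizable continuum model of acetonitrile. The blind forecast of 12.0 kcal/mol for the barrier in electronic energy above the complex of the two partners at ωB97M-V/def2-TZVP//B3LYP-D3(BJ)/ma-def2-SVP (with p functions on hydrogen) in a conductor-like polarizable continuum model of acetonitrile came out 0.4 kcal/mol too high, which counts as a hit.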